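Notes to self, reading the drawing: in `C[S@:2](=[O:7])[C:6]1(C#N)CCC[CH2:4]1>>C[S:2][OH:7].N#C[C:6]1=[CH:4]CCC1`, sulfur S2 carries a methyl group and the oxygen O7, and its third bond runs to C6. C6 is a cyclopentane carbon that also bears a cyano group. Its ring neighbour C4 is a methylene carbon holding H4 and one other hydrogen, and the other ring neighbour of C6 is an unlabelled methylene.

As drawn, from left to right, this step is a sulfoxide syn elimination.

Oxygen O7 picks up H4 from C4: H4-O7 forms and H4-C4 breaks. C6-S2 breaks in the same step, parting the sulfur fragment from the ring. C4-C6 rises to a double bond. The sulfur-oxygen bond, drawn double on the left, is drawn single on the right. One molecule gives two. The sulfur product is methanesulfenic acid, `C[S:2][OH:7]`, where S2 bears the methyl group and O7, and O7 bears the former H4. The ring product is the cyclopentene `N#C[C:6]1=[CH:4]CCC1`: its new alkene carbons are C6, with the cyano group, and C4, with one hydrogen.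

On geometries from B3LYP-D3(BJ)/def2-SVP throughout: electronic energies in the gas phase, with barriers from the reactant at its lowest located minimum. +14.4 kcal/mol: by so much this step's barrier moves from B3LYP-D3(BJ)/def2-SVP, 17.1 kcal/mol, to ωB97M-V/def2-TZVP, 31.5 kcal/mol. The median move among 121 steps of its class computed alike is +12.1 kcal/mol; between +10.0 kcal/mol and +14.5 kcal/mol fall eight of ten moves: this step lies inside that span. Take the barrier at B3LYP-D3(BJ)/def2-SVP of a next step computed alike and add the median of its class; the barrier at ωB97M-V/def2-TZVP should lie within 2.4 kcal/mol of that: of the steps counted, eight of ten or more bear that out. With no median added, this step's two barriers, 17.1 kcal/mol and 31.5 kcal/mol, are 14.4 kcal/mol apart; adding the median gives 29.2 kcal/mol and leaves 2.3 kcal/mol: within the allowance. This step is one of the 121 steps counted.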